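Notes for later, starting from the structures alone. The forecaster judged the two ends of the three-nitrogen chain to be very different. Here is the step as drawn: `COC(=O)[N-:7]/[N+:3](C)=[N:5]/C.C1C[CH:4]=[CH:2]O1>>COC(=O)[N:7]1[N:3](C)[N:5](C)[C@@H:2]2OCC[C@H:4]12`.

As drawn, from left to right, this step is a 1,3-dipolar cycloaddition of an azimine to an alkene.

Partner A is `C/[N:5]=[N+:3](\C)[N-:7]C(=O)OC`, which bears N3, N5 and N7, and partner B is `[CH:4]1=[CH:2]OCC1`, which bears C2 and C4. Reading the drawing: N7 carries the methoxycarbonyl group, N3 and N5 each carry a methyl group, and N3 is the middle atom of the chain. In partner B the ring has five atoms, C2 is the alkene carbon joined to the ring oxygen, and C4 is joined to a ring methylene. The two bonds that form are N5-C2 and N7-C4. In the product N7, N3, N5, C2 and C4 make up a second five-membered ring, fused to the first.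

The forecaster reasoned that the methoxycarbonyl group should pull density away from N7 and make it the electrophilic end, which is probably mistaken: the group stabilises negative charge on N7, and the electrophilic end is more likely N5. It reasoned, probably also mistakenly, that the methyl group on N5 should leave that nitrogen the nucleophilic end, a role that more likely falls to N7. The forecaster thought the ring oxygen should push density onto C4 and leave C2 as the electrophilic carbon. The forecaster concluded that C4 should pair with N7 and that N5-C2 should trail behind. The forecaster expected N7-C4 to be clearly the shorter forming bond at the transition state and expected N5-C2 to be clearly the longer one. The forecaster inferred a barrier from what it took to be the good match of the two ends and from the little delocalization the azimine should lose. The forecaster judged that the transition state would be central, with both bonds partly developed.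

Now the computed transition state, lengths first. The optimised structure has N5-C2 at 2.14 Å at the transition state, and the forecast of 2.40 Å for N5-C2 came out 0.26 Å too long. The other forming bond comes in with N7-C4 at 2.17 Å. The forecast of 2.05 Å for N7-C4 came out 0.12 Å too short, which counts as a hit. The same two bonds finish with N5-C2 at 1.46 Å at the product end of the path and N7-C4 at 1.47 Å.

By bond order is meant the Wiberg bond order in the IAO basis, by charge the IAO charge, at B3LYP-D3(BJ)/def2-SVP. The structure carries an N5-C2 bond order of 0.34 at the transition state and an N7-C4 bond order of 0.32. N5-C2 has covered 35% of the way to its product bond order, and N7-C4 has covered 33% of the way to its product bond order. Where on the path does the transition state sit? The two forming bonds have made 34% of their change in bond order on average. The blind forecast that the transition state would be central does not hold: the transition state is early.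

N5-C2 and N7-C4 are about equally far along at the transition state, and the calculation gives a synchronicity of 0.97 at the transition state. The chain and the alkene carbons show an N5-N3 bond order of 1.31 at the transition state, an N3-N7 bond order of 1.21 and a C2-C4 bond order of 1.43. Along the path the bonds change in one stage.

Which way does charge move between the partners? Partner A has taken up 0.12 e of charge at the transition state, and partner B has given up 0.12 e of charge at the transition state.

Energies next. Unless something else is named, an energy here is an electronic energy at ωB97M-V/def2-TZVP on geometries from B3LYP-D3(BJ)/def2-SVP in the gas phase, and a barrier is counted from the separated molecules. The frontier orbitals come first. Partner A brings the HOMO of partner A at -6.5 eV at B3LYP-D3(BJ)/def2-SVP and the LUMO of partner A at -2.0 eV at B3LYP-D3(BJ)/def2-SVP. Partner B brings the HOMO of partner B at -5.8 eV at B3LYP-D3(BJ)/def2-SVP and the LUMO of partner B at 0.8 eV at B3LYP-D3(BJ)/def2-SVP. The gap from the HOMO of partner A to the LUMO of partner B at B3LYP-D3(BJ)/def2-SVP, 7.3 eV, is larger than the gap from the HOMO of partner B to the LUMO of partner A at B3LYP-D3(BJ)/def2-SVP, 3.8 eV.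

What does it cost to bring each partner into its transition-state shape? The electronic distortion energy of partner B at B3LYP-D3(BJ)/def2-SVP in the gas phase, 7.4 kcal/mol, is smaller than that of partner A, 9.8 kcal/mol. Set against those costs is an electronic interaction energy of -14.6 kcal/mol between the two distorted partners at the transition state at B3LYP-D3(BJ)/def2-SVP in the gas phase. Over the whole step the calculation gives a reaction energy in electronic energy between the separate, relaxed molecules of the two sides at ωB97M-V/def2-TZVP//B3LYP-D3(BJ)/def2-SVP in the gas phase that comes to -50.0 kcal/mol.

Last comes the climb itself. With the saddle point and the minima on both sides kept as optimised at B3LYP-D3(BJ)/def2-SVP, the barrier in electronic energy above the separated molecules in the gas phase comes to 2.5 kcal/mol at B3LYP-D3(BJ)/def2-SVP, 12.5 kcal/mol at B3LYP/6-31G(d), 3.4 kcal/mol at B3LYP-D3(BJ)/6-31G(d), 9.2 kcal/mol at ωB97X-D/6-311+G(d,p) and 10.6 kcal/mol at ωB97M-V/def2-TZVP. The blind forecast of 18.5 kcal/mol for the barrier in electronic energy above the separated molecules at ωB97M-V/def2-TZVP//B3LYP-D3(BJ)/def2-SVP in the gas phase came out 7.9 kcal/mol too high.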